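The bonds to be made and broken are those of the step `C[C:8](OO)([C:3](=O)O)[CH2:5][NH2:6]>>O=[C:3](O)[NH2:6].C[C:8](OO)=[CH2:5]`. C3-N6 forms, C8-C3 breaks, C5-N6 breaks and C8-C5 rises to a double bond. The steps classed with this one are steps that start from one molecule, taken from two public data sets and computed anew; they share one pattern of bonds with it: a carbon-nitrogen bond forms, a carbon-carbon bond breaks, a carbon-nitrogen bond breaks and a carbon-carbon single bond becomes a double bond. The class takes in which changing bonds share an atom and leaves out all else in a structure; in size the members go up to 10 non-hydrogen atoms. The reactant, `C[C:8]([CH2:5][NH2:6])(OO)[C:3](=O)O`, is an open-chain carboxylic acid of nine non-hydrogen atoms. C8 is its branching centre: it carries a methyl group, a hydroperoxy group, the carboxyl carbon C3 and the methylene carbon C5. C3 bears a carbonyl oxygen and a hydroxyl group. C5 bears two hydrogens and the amino nitrogen N6, which bears two hydrogens of its own. N6 and C3 share no bond in the reactant; C5 and C8 stand between them along the chain. At the saddle point C3, N6, C5 and C8 form a ring of four atoms. Two molecules result: `[NH2:6][C:3](=O)O` is carbamic acid, with N6 now on C3, and `[CH2:5]=[C:8](C)OO` is an alkene, with C8 carrying the methyl and hydroperoxy groups at one end of the new double bond and C5 as a methylene end at the other. Geometries from B3LYP-D3(BJ)/def2-SVP; on them electronic energies in the gas phase, barriers from the minimum at the reactant end of the path. This step's barrier reads 65.8 kcal/mol at B3LYP/def2-SVP and 65.2 kcal/mol at B3LYP-D3(BJ)/def2-SVP, a move by -0.6 kcal/mol. Eight of ten of the 419 steps of its class computed alike show a move between -1.5 kcal/mol and +0.1 kcal/mol, with a median of -0.5 kcal/mol: this step lies inside that span. A small median move, -0.5 kcal/mol: the allowance is what to mind; the barrier at B3LYP-D3(BJ)/def2-SVP of a next step computed alike is estimated by its barrier at B3LYP/def2-SVP with the class's median added, give or take 1.0 kcal/mol: of the steps counted, eight of ten or more bear that out. If nothing is added, this step's barrier at B3LYP/def2-SVP is 0.6 kcal/mol off the one at B3LYP-D3(BJ)/def2-SVP; with the median added the sum reads 65.3 kcal/mol and misses by 0.1 kcal/mol: within the allowance. This step belongs to the 419 steps counted.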